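`C[B:4](C)[C@H:2]1[CH:9]=[CH:7][CH:5]=[C:6]1C1CC1`

One bond has to be made, B4-C9, and one has to be broken, B4-C2, in `C[B:4](C)[C@H:2]1[CH:9]=[CH:7][CH:5]=[C:6]1C1CC1>>C[B:4](C)[C@@H:9]1[CH:2]=[C:6](C2CC2)[CH:5]=[CH:7]1`. The step drawn here, read from left to right, is a [1,5]-sigmatropic shift of a boryl group around a cyclopentadiene ring. The reactant, `C[B:4](C)[C@H:2]1[CH:9]=[CH:7][CH:5]=[C:6]1C1CC1`, is built on a five-membered carbon ring made up of C2, C9, C7, C5 and C6. C2 is the one ring carbon with four single bonds: it bears the boron atom B4 and one hydrogen, and its ring neighbours are C9 and C6. The boron atom has three bonds as drawn, one to C2 and one to each of two methyl groups, and carries no formal charge. The ring has two double bonds as drawn, one between C9 and C7 and one between C5 and C6, and the single bond C7-C5 joins them. C9, C7 and C5 each bear one hydrogen. C6 bears no hydrogen; it carries a cyclopropyl group, a three-membered ring joined through one of its carbons. Boron starts on C2 and ends on C9, and C2 and C9 are next to each other in the ring. The double bonds change places in the same step. C9-C7 drops to a single bond, and so does C5-C6. C2-C6 rises to a double bond, and so does C7-C5. The two methyl groups and the cyclopropyl group keep all their bonds as drawn. In the product, `C[B:4](C)[C@H:9]1[CH:7]=[CH:5][C:6](C2CC2)=[CH:2]1`, C9 bears boron and one hydrogen, and C2 bears one hydrogen on its new double bond to C6. On geometries from B3LYP-D3(BJ)/def2-SVP throughout: electronic energies in the gas phase, with barriers from the reactant at its lowest located minimum. +0.7 kcal/mol: by so much this step's barrier moves from B3LYP-D3(BJ)/def2-SVP, 3.6 kcal/mol, to B3LYP-D3(BJ)/def2-TZVP, 4.3 kcal/mol. Eight of ten of the 44 steps of its class computed alike show a move between +0.3 kcal/mol and +0.8 kcal/mol, with a median of +0.7 kcal/mol: this step lies inside that span. A next step of this class computed alike: its barrier at B3LYP-D3(BJ)/def2-SVP plus the class's median, give or take 0.4 kcal/mol, is what to expect at B3LYP-D3(BJ)/def2-TZVP: it held in eight of ten or more of these steps. For this step the sum is 4.3 kcal/mol and the barrier at B3LYP-D3(BJ)/def2-TZVP 4.3 kcal/mol: 0.0 kcal/mol apart, within the allowance; with nothing added the two barriers lie 0.7 kcal/mol apart; this step is itself among the 44 steps counted.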